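The groups on and next to the reacting atoms can be read directly from the reaction as drawn: `CC[C:1](=[O:8])/[CH:2]=[C:3](/C)[O:4][C:6](=O)N(C)C>>CC/[C:1]([O:8][C:6](=O)N(C)C)=[CH:2]/[C:3](C)=[O:4]`. The step drawn here, read from left to right, is a 1,5-shift of an acyl group between the two oxygens of an enol ester of a 1,3-dicarbonyl compound.

The reactant is an open chain with no ring, and its reacting core is a run of three carbons, C1, C2 and C3, with an oxygen on each end carbon. C1 carries an ethyl group and is doubly bonded to O8, which makes it a ketone carbonyl carbon. C2 bears one hydrogen and is doubly bonded to C3. C3 carries a methyl group and is singly bonded to O4. O4 links this chain to C6, which has a doubly bonded oxygen of its own and a dimethylamino group. C6 with these two substituents is the acyl group of the step. The carbon-nitrogen bond at C6 and its carbonyl bond stand unchanged on both sides of the drawn reaction, as do the ethyl group on C1 and the methyl group on C3. O4 stays on C3, and O8 stays on C1.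

One bond forms and one breaks: O8-C6 forms and O4-C6 breaks. Four further bonds change their order within the chain. C1-C2 rises to a double bond and C3-O4 rises to a double bond, while O8-C1 drops to a single bond and C2-C3 drops to a single bond. What is new in the product `CC/[C:1](=[CH:2]/[C:3](C)=[O:4])[O:8][C:6](=O)N(C)C` is the ester link at O8, with C1 now the enol carbon and C3 now the ketone carbonyl carbon.

On geometries from B3LYP-D3(BJ)/def2-SVP throughout: electronic energies in the gas phase, with barriers from the reactant at its lowest located minimum. This step's barrier is 21.2 kcal/mol at B3LYP/def2-SVP and 21.2 kcal/mol at B3LYP-D3(BJ)/def2-SVP: it moves by 0.0 kcal/mol. Among the 160 steps of its class computed alike the median move is -0.1 kcal/mol; between -1.7 kcal/mol and +0.3 kcal/mol lie eight of ten: this step lies inside that span. A small median move, -0.1 kcal/mol: on a next step of this class computed alike allow for 1.6 kcal/mol around the barrier at B3LYP/def2-SVP with the median added: so near the sum came to the barrier at B3LYP-D3(BJ)/def2-SVP in eight of ten or more of these steps. This step's own sum, 21.1 kcal/mol, misses its barrier at B3LYP-D3(BJ)/def2-SVP by 0.1 kcal/mol: within the allowance.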